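In the ring of `O=c1o[cH:9][cH:1][cH:8][cH:5]1`, C9 sits directly on the ring oxygen and C5 sits directly on the carbon of the carbonyl group, with C1 and C8 between them. In `CC/[CH:6]=[CH:2]/[N+](=O)[O-]`, C2 carries the nitro group and C6 carries the ethyl group, and the alkene is drawn trans, with those two groups across the double bond from each other. Each of these six carbons carries one hydrogen. The step as drawn is `O=c1o[cH:9][cH:1][cH:8][cH:5]1.CC/[CH:6]=[CH:2]/[N+](=O)[O-]>>CC[C@H:6]1[C@H:9]2OC(=O)[C@H:5]([CH:8]=[CH:1]2)[C@@H:2]1[N+](=O)[O-]`. As drawn, from left to right, this step is a Diels-Alder reaction of a 2-pyrone with an alkene.

Two bonds form. C5-C2 ties the carbon beside the carbonyl to the carbon with the nitro group, and C9-C6 ties the carbon beside the ring oxygen to the carbon with the ethyl group. C2-C6 drops to a single bond. In the ring, C5-C8 and C1-C9 drop to single bonds and C8-C1 rises to a double bond. The drawn product holds a new ring of six carbons, with the ester group as a bridge across it. Anyone planning a synthesis will also note that C2, C5, C6 and C9 are all drawn with a defined configuration there.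

What the drawing leaves open is how high the climb is and where the transition state stands on the path. For those answers, the level here is B3LYP-D3(BJ)/def2-SVP in the gas phase and the kind of energy electronic energy, save where another is named; a barrier is measured from the complex of the two partners. By bond order is meant the Wiberg bond order in the IAO basis.

Where on the path does the transition state lie? The transition state lies at 48% of the stretch of the path in which the bonds change. Judged by the two new bonds, is it early, central or late? Early or late is judged here by the bond orders: on average the two forming bonds have come 41% of their way at the transition state (early under 40%, late over 60%), which makes it central; the place on the way, in per cent of the stretch, is a second measure. The path runs in one stage.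

How high is the climb? The calculation gives a barrier of 24.3 kcal/mol in electronic energy above the complex of the two partners at B3LYP-D3(BJ)/def2-SVP in the gas phase, and beside it stands a barrier of 26.3 kcal/mol in electronic energy above the complex of the two partners at ωB97M-V/def2-TZVP//B3LYP-D3(BJ)/def2-SVP in the gas phase.

Now take C5 and C2, at the nitro end of the alkene, and C9 and C6, at the ethyl end. At 49% of the stretch of the path in which the bonds change the electronic energy at B3LYP-D3(BJ)/def2-SVP in the gas phase is 24.2 kcal/mol above the complex of the two partners, with C5-C2 at 2.26 Å (bond order 0.35), C9-C6 at 2.06 Å (0.47).

Stay with C5-C2 and C9-C6 for one more look along the path. At 96% of that stretch the energy is -5.7 kcal/mol, with C5-C2 at 1.73 Å (bond order 0.86), C9-C6 at 1.59 Å (0.94). The path goes on beyond the point at 96% of that stretch: the energy there is still 9.5 kcal/mol above the minimum at the product end of the path. The step as a whole has a reaction energy in electronic energy between the minima at the two ends of the path at B3LYP-D3(BJ)/def2-SVP in the gas phase that comes to -15.2 kcal/mol. With the geometries unchanged, a better level, ωB97M-V/def2-TZVP, gives this step a reaction energy of -22.5 kcal/mol.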